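In `c1ccc([N+:2](=[CH2:4])[O-:7])cc1.CNC(=O)[CH:6]=[CH2:5]>>CNC(=O)[C@@H:6]1[CH2:4][N:2](c2ccccc2)[O:7][CH2:5]1` two bonds have to be made, C4-C6 and O7-C5. C4-N2 drops to a single bond, and C6-C5 drops to a single bond.

Which atoms meet which? The molecule with the phenyl ring carries that ring on N2. C4 is a methylene end joined to N2 by a double bond, and O7 is joined to N2 by a single bond. N2 bears the formal positive charge and O7 the negative one. The other molecule is an alkene with a methylcarbamoyl group on C6 and a methylene end at C5. C4 meets C6, and O7 meets C5. The product has a five-membered ring in which N2 and O7 stay bonded to each other, and the methylcarbamoyl group stands on the ring carbon C6.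

The step drawn here, read from left to right, is a 1,3-dipolar cycloaddition of a nitrone to an alkene.

Which structures does the calculation rest on? The saddle point and the minima on both sides were optimised at B3LYP-D3(BJ)/def2-SVP in gas phase, and this transition state is exo, with the amide carbonyl group s-trans to the reacting double bond of the alkene. M06-2X/6-31G(d) and PBE0-D3(BJ)/def2-SVP enter as single points on those geometries.

Three things stand open. What does each change of level do to the barrier of this saddle point? How high is the barrier at each level, counted from the separated molecules and from the complex of the two partners? And what is the reaction energy at each level?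

Unless the sentence names something else, read every energy as electronic energy at B3LYP-D3(BJ)/def2-SVP in the gas phase and every barrier as measured from the separated molecules.

Start with the shifts. For the first of the two single-point levels, going from B3LYP-D3(BJ)/def2-SVP to M06-2X/6-31G(d)//B3LYP-D3(BJ)/def2-SVP, in electronic energy in the gas phase, raises the barrier, counted from the separated molecules, by 1.5 kcal/mol. For the second, going from B3LYP-D3(BJ)/def2-SVP to PBE0-D3(BJ)/def2-SVP//B3LYP-D3(BJ)/def2-SVP, in electronic energy in the gas phase, lowers the barrier, counted from the separated molecules, by 1.4 kcal/mol.

With the shifts settled, what are the heights themselves? The barrier in electronic energy above the separated molecules in the gas phase, always with the saddle point and the minima on both sides as optimised at B3LYP-D3(BJ)/def2-SVP, comes to 1.5 kcal/mol at B3LYP-D3(BJ)/def2-SVP, 3.0 kcal/mol at M06-2X/6-31G(d) and 0.1 kcal/mol at PBE0-D3(BJ)/def2-SVP.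

Now the complex of the two partners becomes the starting point. Here the calculation has a barrier of 13.5 kcal/mol above the complex of the two partners, in electronic energy at B3LYP-D3(BJ)/def2-SVP in the gas phase. Counted from the complex of the two partners the barrier in electronic energy at B3LYP-D3(BJ)/def2-SVP in the gas phase is 12.0 kcal/mol higher than counted from the separated molecules. Keep basis-set superposition in mind: with a double-zeta basis, partners that sit close use each other's basis functions, so the complex and the saddle point both come out a few kcal/mol too low relative to the separated molecules.

What does the complex give at a second level? Once more the saddle point carries a barrier of 11.3 kcal/mol above the complex of the two partners, in electronic energy at PBE0-D3(BJ)/def2-SVP//B3LYP-D3(BJ)/def2-SVP in the gas phase.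

That leaves the two ends of the step, the separate reactants and the separate product. The optimised structures give a reaction energy of -36.9 kcal/mol between the separate, relaxed molecules of the two sides, in electronic energy at B3LYP-D3(BJ)/def2-SVP in the gas phase. The first single-point level brings a reaction energy of -45.4 kcal/mol between the separate, relaxed molecules of the two sides, in electronic energy at M06-2X/6-31G(d)//B3LYP-D3(BJ)/def2-SVP in the gas phase, and the second brings a reaction energy of -45.0 kcal/mol between the separate, relaxed molecules of the two sides, in electronic energy at PBE0-D3(BJ)/def2-SVP//B3LYP-D3(BJ)/def2-SVP in the gas phase. Outside that comparison, for steps of this kind the more reliable ωB97M-V/def2-TZVP puts the reaction energy about 6 kcal/mol higher than M06-2X/6-31G(d) does, which would make it about -39 kcal/mol for this step. For steps of this kind ωB97M-V/def2-TZVP puts the barrier above the separated molecules about 4 kcal/mol higher than M06-2X/6-31G(d) does, which would make it about 7 kcal/mol for this step.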